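Let us read the board: `CC[O:6][CH2:2][CH:1]1C[CH2:7]1>>CC[O:6][CH:1]1C[CH2:7][CH2:2]1`. On the left, O6 is the oxygen of an ether: it carries an ethyl group on one side and the methylene carbon C2 on the other. C2 is attached to C1, a carbon of a three-membered ring, and C1 bears one hydrogen. C7 is a methylene carbon in that same ring, joined to C1, and the third ring atom is a methylene carbon with no label. On the right, the ethyl group is still on O6, but O6 now sits on C1, and C1 belongs to a four-membered carbon ring in which C2 stands between C1 and C7.

Setting the two sides against each other, C2-C7 forms and O6-C1 forms, while C1-C7 breaks and O6-C2 breaks. C7 trades C1 for C2 as a partner, and O6 trades C2 for C1. C1 and C2 stay bonded on both sides. The atoms in play are O6, C2, C7 and C1, and at the transition state they form a ring of four atoms. What we want to know is where on the path that transition state lies, how high it stands, and how the four bonds share out their change.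

Two conventions go up in the corner of the board. The level is B3LYP-D3(BJ)/def2-SVP in the gas phase and the energies are given in electronic energy, unless something else is named; a barrier is counted from the minimum at the reactant end of the path. Bond orders are Wiberg bond orders in the IAO basis.

We keep our eyes on O6, C2, C1 and C7, and in the calculation at 3% of the stretch of the path in which the bonds change the electronic energy at B3LYP-D3(BJ)/def2-SVP in the gas phase is 34.6 kcal/mol above the minimum at the reactant end of the path, with C2-C7 at 2.50 Å (bond order 0.02), O6-C1 at 2.31 Å (0.02), C1-C7 at 1.56 Å (0.91), O6-C2 at 1.79 Å (0.81).

Where does the transition state lie? The transition state comes at 51% of the stretch of the path in which the bonds change. How high does it stand? The calculation gives a barrier in electronic energy above the minimum at the reactant end of the path at B3LYP-D3(BJ)/def2-SVP in the gas phase that comes to 88.9 kcal/mol. Right beside it we write a barrier in electronic energy above the minimum at the reactant end of the path at ωB97M-V/def2-TZVP//B3LYP-D3(BJ)/def2-SVP in the gas phase that comes to 93.6 kcal/mol. How far have the four bonds come there? The four forming and breaking bonds have made 50% of their change in bond order at the transition state, on average: by that measure (under 40% early, over 60% late) it is central; where it lies on the way, in per cent of the stretch, is another measure. We look once more at O6, C2, C1 and C7: at 51% of the stretch of the path in which the bonds change the electronic energy at B3LYP-D3(BJ)/def2-SVP in the gas phase is 88.9 kcal/mol above the minimum at the reactant end of the path, with C2-C7 at 2.30 Å (bond order 0.37), O6-C1 at 2.00 Å (0.31), C1-C7 at 1.92 Å (0.36), O6-C2 at 2.16 Å (0.30).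

The point at 51% of that stretch is not the path's end: its energy stands 92.3 kcal/mol above the minimum at the product end of the path. The calculation finds a -3.4 kcal/mol reaction energy in electronic energy between the minima at the two ends of the path at B3LYP-D3(BJ)/def2-SVP in the gas phase.

Do the bonds change together or one after the other? Along the path O6-C1 lags behind O6-C2, and along the path C2-C7 lags behind O6-C2. Along the path O6-C1 lags behind C1-C7. Bond by bond, O6-C2 reaches half of its change at 37% of the stretch of the path in which the bonds change, and C2-C7 reaches half of its change at 58% of that stretch. Along the path the bonds change in one stage.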